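`[CH2:7]=[O+:2][O-:6].CN(C)C(=O)[CH:1]=[CH2:4]>>CN(C)C(=O)[C@H:1]1[O:6][O:2][CH2:7][CH2:4]1`

`[CH2:7]=[O+:2][O-:6].COc1cccc([CH:1]=[CH2:4])c1>>COc1cccc([C@H:1]2[O:6][O:2][CH2:7][CH2:4]2)c1`

The two reactions shown share their class: either one, taken from left to right as drawn, is a 1,3-dipolar cycloaddition of a carbonyl oxide to an alkene.

The dimethylcarbamoyl member and the 3-methoxyphenyl member share the carbonyl oxide on the left-hand side, with its atoms C7, O2 and O6, and each pairs it with an alkene whose carbons are C1 and C4, C4 being a terminal methylene. Each left-hand side thus holds two separate molecules, and each right-hand side holds one. That molecule contains a five-membered ring of three carbon atoms and two adjacent oxygen atoms. In both reactions the right-hand side has two bonds that the left-hand side lacks: C7-C4 and O6-C1. No connection between two atoms is lost outright, but C7-O2 drops to a single bond and C4-C1 drops to a single bond, and the formal charges on O2 and O6 are gone. The ring runs from C1 through O6, O2, C7 and C4 back to C1. The one group changed is the substituent on C1: dimethylcarbamoyl in the one member, 3-methoxyphenyl in the other. On both sides of each reaction this group sits directly on C1, an atom whose bonds change. Its methoxy group stands meta to C1 on the benzene ring.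

Only the level changes; the reaction energies stay electronic and in the gas phase; a reaction energy is, for both members, the difference between the separate, relaxed molecules of the two sides, left-hand side subtracted from right-hand side; lower means more negative or less positive, and a lower member is named only where the two differ by more than 1.0 kcal/mol; the four numbers rest on the structures optimised at B3LYP-D3(BJ)/def2-SVP.

The dimethylcarbamoyl member has a reaction energy of -72.3 kcal/mol at M06-2X/def2-TZVP, the 3-methoxyphenyl member one of -70.4 kcal/mol; the dimethylcarbamoyl member's reaction energy is the lower of the two, by 1.9 kcal/mol.

At ωB97M-V/def2-TZVP the reaction energy of the dimethylcarbamoyl member is -72.0 kcal/mol and that of the 3-methoxyphenyl member -70.7 kcal/mol; the two differ by 1.3 kcal/mol, with the dimethylcarbamoyl member the lower.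

The difference, the 3-methoxyphenyl member's reaction energy less the dimethylcarbamoyl member's, is itself a reaction energy: that of a formal exchange, the 3-methoxyphenyl member's reaction run forwards and the dimethylcarbamoyl member's run backwards.

On going from M06-2X/def2-TZVP to ωB97M-V/def2-TZVP the reaction energy of the dimethylcarbamoyl member shifts by +0.3 kcal/mol, the one of the 3-methoxyphenyl member by -0.3 kcal/mol; with its sign, the difference is +1.9 kcal/mol before and +1.3 kcal/mol after the change, 0.6 kcal/mol apart.

In this class, where 196 pairs of 175 reactions are counted, the median sizes are 0.3 kcal/mol for the shift of a reaction energy and 0.3 kcal/mol for the change of a difference; in eight pairs out of ten the change stays at 0.5 kcal/mol or less; a lower member can be named at M06-2X/def2-TZVP in 128 pairs: at ωB97M-V/def2-TZVP the same member is lower in 121, the other in none, and the call is too close in 7; this pair is one of the pairs counted for the class.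

On a further pair from this class, take the difference at ωB97M-V/def2-TZVP to be its value at M06-2X/def2-TZVP: within 0.5 kcal/mol of that value eight times out of ten; the ranking is kept in 121 of 128 ranked pairs; for a single reaction energy the median shift, 0.3 kcal/mol, is not above the 0.3 kcal/mol by which a difference changes; the counts compare one setting with the other and give no verdict on either level.

The rule, applied to this pair, misses by 0.6 kcal/mol, outside the 0.5 kcal/mol allowed; the dimethylcarbamoyl member stays the lower member, at M06-2X/def2-TZVP and at ωB97M-V/def2-TZVP.

How often such an estimate holds was counted on some computed cases of the class; for further cases it may hold less often.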